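`CC[C:9]#[N+:5][CH-:4]/[C:8](C)=[N:6]/c1cccnc1`

C9-N6 is the bond to be made in `CC[C:9]#[N+:5][CH-:4]/[C:8](C)=[N:6]/c1cccnc1>>CC[c:9]1[n:5][cH:4][c:8](C)[n:6]1-c1cccnc1`, and no bond has to be broken.

The step drawn here, read from left to right, is a ring closure of a C-imidoyl nitrile ylide to an imidazole.

What stands at the reacting atoms in the reactant? The reactant is the open chain `CC[C:9]#[N+:5][CH-:4]/[C:8](C)=[N:6]/c1cccnc1`. C9 bears an ethyl group and is triply bonded to N5, which carries the formal positive charge. C4 is bonded to N5 and C8, bears one hydrogen and carries the formal negative charge. C8 bears a methyl group and is double-bonded to N6. N6 bears a pyridine ring, joined through the ring carbon meta to the pyridine nitrogen.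

What is new in the product? The new bond joins the two ends of the chain, C9 and N6, and closes the five-membered ring of the imidazole `CC[c:9]1[n:5][cH:4][c:8](C)[n:6]1-c1cccnc1`. C8-N6 drops to a single bond, C4-C8 rises to a double bond, and C9-N5 is drawn as a ring bond in place of the triple bond. N6 now bears C9, C8 and the pyridine ring, and the product carries no formal charges.

Counted from the reactant at its lowest located minimum: electronic energies, gas phase, geometries from B3LYP-D3(BJ)/def2-SVP throughout. +0.2 kcal/mol: by so much this step's barrier moves from B3LYP-D3(BJ)/def2-SVP, 1.2 kcal/mol, to B3LYP-D3(BJ)/def2-TZVP, 1.4 kcal/mol. In its class 77 steps are computed alike, median move +0.3 kcal/mol; eight of ten of those steps lie between -0.1 kcal/mol and +0.8 kcal/mol: this step lies inside that span. The class's median move, +0.3 kcal/mol, is slight, and the allowance is what counts; on a next step computed alike the B3LYP-D3(BJ)/def2-SVP barrier and the class's median together estimate the barrier that B3LYP-D3(BJ)/def2-TZVP would give, allowance 0.5 kcal/mol: of the steps counted, eight of ten or more bear that out. With no median added, this step's two barriers, 1.2 kcal/mol and 1.4 kcal/mol, are 0.2 kcal/mol apart; after the median is added the sum, 1.5 kcal/mol, stands 0.1 kcal/mol away, within the allowance. None of the 77 steps counted is this step.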